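`CC[N+:5](=[CH2:8])[O-:9].C[C:7](C)=[S:6]`

The bonds C8-S6 and O9-C7 have to form in `CC[N+:5](=[CH2:8])[O-:9].C[C:7](C)=[S:6]>>CC[N:5]1[CH2:8][S:6][C:7](C)(C)[O:9]1`. As drawn, from left to right, this step is a 1,3-dipolar cycloaddition of a nitrone to a thiocarbonyl group. On the left, the nitrone `[CH2:8]=[N+:5]([O-:9])CC` has an ethyl group on N5, which carries the formal positive charge; O9 carries the formal negative charge, and C8 is a methylene end. Beside it stands the thiocarbonyl compound `C[C:7](C)=[S:6]`, where C7 bears two methyl groups and a double bond to S6. On the right, `CC[N:5]1[CH2:8][S:6][C:7](C)(C)[O:9]1` is one neutral ring of five atoms: N5, C8, S6, C7 and O9 in that order. C8-N5 drops to a single bond, and S6-C7 drops to a single bond. The formal charges on N5 and O9 are gone. C8 stands between N5 and S6 as a ring methylene, and C7 now bears S6 and O9 beside its two methyl groups. By reaction energy is meant the difference between the separate, relaxed molecules of the two sides; electronic energies in the gas phase are used throughout; both levels are run on one set of geometries, from B3LYP-D3(BJ)/def2-SVP. This step's reaction energy is -27.9 kcal/mol at B3LYP-D3(BJ)/def2-SVP and -21.9 kcal/mol at B3LYP-D3(BJ)/def2-TZVP, a shift of +6.0 kcal/mol. Over 40 counted steps of this class, the shift has a median of +5.3 kcal/mol, eight of ten from +4.3 kcal/mol to +7.0 kcal/mol; among those counted, this step lies inside that span. On a further step of the class, add 5.3 kcal/mol to its reaction energy at B3LYP-D3(BJ)/def2-SVP to estimate the one at B3LYP-D3(BJ)/def2-TZVP, with a margin of 1.7 kcal/mol, that span's farthest reach from its median; what the margin covers is the shift's spread among the counted steps, not the error of either level. On this step: -27.9 kcal/mol plus 5.3 kcal/mol gives -22.6 kcal/mol, where B3LYP-D3(BJ)/def2-TZVP gives -21.9 kcal/mol, a gap of 0.7 kcal/mol, inside the margin.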